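`CN(C)[c:2]1nc[cH:8][n:1][n:4]1.c1coc(C[C:5]#[CH:7])n1`

C2-C7 forms, C8-C5 forms, C2-N4 breaks and N1-C8 breaks in this reaction: `CN(C)[c:2]1nc[cH:8][n:1][n:4]1.c1coc(C[C:5]#[CH:7])n1>>CN(C)[c:2]1nc[cH:8][c:5](Cc2ncco2)[cH:7]1.[N:1]#[N:4]`. The step drawn here, read from left to right, is a Diels-Alder reaction of a triazine or pyridazine with an alkyne in which dinitrogen leaves in the same kinetic step. From the saddle point the path followed at this level leads down to the aromatic ring and dinitrogen and passes the bicyclic adduct's geometry without stopping at a minimum. The left-hand molecule, `CN(C)[c:2]1nc[cH:8][n:1][n:4]1`, is a six-membered triazine ring with three nitrogens. N1 and N4 are bonded to each other, and the third nitrogen carries no label and stands between C2 and an unlabelled ring carbon. C2 carries the dimethylamino group and is bonded to N4. C8 carries a hydrogen and is bonded to N1 and to the unlabelled ring carbon. The partner, `[CH:7]#[C:5]Cc1ncco1`, is a terminal alkyne. Its end carbon C7 carries a hydrogen, and C5 carries a methylene group, which links it to the carbon between oxygen and nitrogen in a five-membered oxazole ring. C2-C7 forms between the amino-bearing ring carbon and the hydrogen-bearing alkyne end. C8-C5 forms between the ring carbon C8 and the alkyne carbon that holds the methylene group. C2-N4 and N1-C8 break, and N1 and N4 leave as dinitrogen, `N#N`, drawn with a triple bond between them. The triple bond C7-C5 of the alkyne becomes a bond of the new ring. That ring, in `CN(C)[c:2]1[cH:7][c:5](Cc2ncco2)[cH:8]cn1`, is a six-membered pyridine with one nitrogen, the unlabelled one, bonded to C2, and C7 stands between C2 and C5.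
Nothing was optimised in a solvent model: the gas-phase geometries are kept, and the energy in such a model is computed on them as they are; as its zero a barrier has the separated molecules; the level is B3LYP-D3(BJ)/def2-SVP throughout, and the kind of energy is electronic. For this step the calculation gives a barrier of 23.8 kcal/mol in a conductor-like polarizable continuum model of acetonitrile and of 26.3 kcal/mol in the SMD (solvation model based on density) continuum model of acetonitrile; the shift with the change of model is +2.5 kcal/mol. Taking the 208 counted steps of the class together, the shift of the barrier has +0.9 kcal/mol as its median and +0.4 kcal/mol to +1.4 kcal/mol as the span of eight in ten; this step belongs to those counted and lies above that span. Should a further step of the class come up, the estimate of the barrier in the SMD model of acetonitrile is the value in the conductor-like model of acetonitrile plus 0.9 kcal/mol, plus or minus 0.5 kcal/mol, the span's greatest distance from the median; such a margin leaves each model's own error aside; the margin of this class is larger than half of its median shift (0.5 kcal/mol against 0.9 kcal/mol): in eight of ten counted steps the barrier shifts the same way, by +0.4 kcal/mol at one end and +1.4 kcal/mol at the other. Worked through for this step, 23.8 kcal/mol plus 0.9 kcal/mol equals 24.7 kcal/mol; the barrier computed in the SMD model of acetonitrile is 26.3 kcal/mol, and that leaves 1.6 kcal/mol, outside the margin; without the 0.9 kcal/mol of the rule the gap is 2.5 kcal/mol.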